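Question: for the fragmentation `C=[CH:5][CH:9](N)[CH:1]=O>>C=[C:5]=[CH:9]N.O=[CH2:1]`, which bonds change, and what does each level of theory give for the barrier across this one saddle point?

Answer. C1-H5 forms. C5-H5 breaks, and C9-C1 breaks. C9-C5 is drawn single in the reactant and double in the product, where it rises to a double bond. Read from the labelled reactant `C=[CH:5][CH:9](N)[CH:1]=O`, C9 carries the amino group and is joined both to the aldehyde carbon C1 and to the vinyl carbon C5, which holds H5. The hydrogen therefore has to cross from C5 to C1 while C1 departs from C9. The fragments are the amino-substituted allene `C=[C:5]=[CH:9]N` and formaldehyde `[CH2:1]=O`. At the saddle point the reacting atoms C1, H5, C5 and C9 form a ring of four atoms.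

The saddle point and the minima on both sides of it were optimised at B3LYP-D3(BJ)/def2-SVP in the gas phase; every other level enters as a single point on those structures. As for the convention of the energies, unless something else is named, an energy here is an electronic energy at B3LYP-D3(BJ)/def2-SVP in the gas phase, and a barrier is counted from the minimum at the reactant end of the path.

How high is the barrier for a hydrogen shift through such a ring, coupled to the loss of a carbon-carbon bond? The optimisation level answers with a barrier in electronic energy above the minimum at the reactant end of the path at B3LYP-D3(BJ)/def2-SVP in the gas phase that comes to 85.4 kcal/mol. What does the step cost from end to end? For this the calculation finds a reaction energy of 34.2 kcal/mol in electronic energy between the minima at the two ends of the path at B3LYP-D3(BJ)/def2-SVP in the gas phase.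

Now the other levels, in the order of their names. What does the same functional and basis set give once the dispersion term is left out? The single points yield a barrier in electronic energy above the minimum at the reactant end of the path at B3LYP/def2-SVP//B3LYP-D3(BJ)/def2-SVP in the gas phase that comes to 85.1 kcal/mol, along with a reaction energy of 33.4 kcal/mol in electronic energy between the minima at the two ends of the path at B3LYP/def2-SVP//B3LYP-D3(BJ)/def2-SVP in the gas phase. Set against the geometry's own level, going from B3LYP-D3(BJ)/def2-SVP to B3LYP/def2-SVP//B3LYP-D3(BJ)/def2-SVP, in electronic energy in the gas phase, moves the barrier, counted from the minimum at the reactant end of the path, by 0.3 kcal/mol, which counts as about the same.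

Next comes another functional with another basis set. Here the computed values are a barrier in electronic energy above the minimum at the reactant end of the path at M06-2X/def2-TZVP//B3LYP-D3(BJ)/def2-SVP in the gas phase that comes to 86.2 kcal/mol and a reaction energy of 35.4 kcal/mol in electronic energy between the minima at the two ends of the path at M06-2X/def2-TZVP//B3LYP-D3(BJ)/def2-SVP in the gas phase. Against the starting level, going from B3LYP-D3(BJ)/def2-SVP to M06-2X/def2-TZVP//B3LYP-D3(BJ)/def2-SVP, in electronic energy in the gas phase, moves the barrier, counted from the minimum at the reactant end of the path, by 0.8 kcal/mol, which counts as about the same.

The final level keeps that basis set and changes the functional once again. For the fragmentation it returns a barrier in electronic energy above the minimum at the reactant end of the path at ωB97M-V/def2-TZVP//B3LYP-D3(BJ)/def2-SVP in the gas phase that comes to 87.2 kcal/mol, and for the two ends of the path a reaction energy of 36.8 kcal/mol in electronic energy between the minima at the two ends of the path at ωB97M-V/def2-TZVP//B3LYP-D3(BJ)/def2-SVP in the gas phase. In the comparison with the level of the geometry, going from B3LYP-D3(BJ)/def2-SVP to ωB97M-V/def2-TZVP//B3LYP-D3(BJ)/def2-SVP, in electronic energy in the gas phase, raises the barrier, counted from the minimum at the reactant end of the path, by 1.8 kcal/mol.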